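Exam question: which bonds change between the labelled atoms in `C[c:2]1[c:4](C)[c:5](C)[nH][c:1]1O>>C[C:2]1=[C:4](C)[C:5]2(C)N[C:1]12O`, and what does the calculation give for the barrier of this step?

On the reactant `C[c:5]1[nH][c:1](O)[c:2](C)[c:4]1C`, C1 bears a hydroxyl group and C5 a methyl group, the ring nitrogen with its hydrogen stands between these two carbons, and C2 and C4 bear one methyl group each. The steps classed with this one are steps that start from one molecule, taken from two public data sets and computed anew; they share one pattern of bonds with it: a carbon-carbon bond forms, an aromatic carbon-carbon bond becomes a double bond, two aromatic carbon-carbon bonds become single bonds and two aromatic carbon-nitrogen bonds become single bonds. Membership goes by the changing bonds and by which of them share an atom, not by what else the molecule bears; the largest member has 9 non-hydrogen atoms.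

The reactant is a single aromatic ring of five atoms: four carbons and the nitrogen. With alternating bonds drawn, C1-C2 and C5-C4 are double bonds, and C2-C4 is the single bond between them. C1 and C5 share the nitrogen as a neighbour and have no bond to each other. In this step one molecule reorganises its ring. C1-C5 forms. C1-C2 drops to a single bond, C5-C4 drops to a single bond, and C2-C4 rises to a double bond. The product `C[C:4]1=[C:2](C)[C:1]2(O)N[C:5]12C` is a fused bicycle: a three-membered ring of C1, C5 and the nitrogen shares the new bond C1-C5 with a four-membered ring of C1, C2, C4 and C5. C1 now bears the hydroxyl group, the nitrogen, C2 and C5, all by single bonds; C5 bears its methyl group, the nitrogen, C4 and C1, likewise by single bonds. C2 and C4 are the two ends of the new double bond.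

In this class one molecule passes through the saddle point; its barriers here are measured from the minimum at the reactant end of the path, at B3LYP-D3(BJ)/def2-SVP, on that level's own geometries and harmonic frequencies, the gas ideal at 1 atm, 298.15 K. Zero-point energy, thermal enthalpy and entropy all change on the way up; the first two changes, and minus the temperature times the third, make the electronic barrier a free energy of activation. -1.8 kcal/mol: that is the correction of this step, whose barrier is 99.4 kcal/mol in electronic energy and 97.6 kcal/mol in free energy. Four in five of 58 counted steps of the class show a correction from -2.8 kcal/mol to -0.9 kcal/mol, median -1.8 kcal/mol; this step's correction lies inside that range. For a further step of the class: its electronic barrier less 1.8 kcal/mol, margin 1.0 kcal/mol: enough in at least four of five counted steps. On this step the rule predicts 97.6 kcal/mol, the calculation finds 97.6 kcal/mol, 0.0 kcal/mol away, inside the margin.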